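Start with the six-membered ring of `O=[C:2]1C[CH:5]=[C:1](O)C=[N:8]1`. C2 is a carbonyl carbon, bonded to the ring nitrogen N8 on one side and to a methylene group on the other. That methylene leads to C5, which carries one hydrogen and is double-bonded to C1. C1 bears the hydroxyl group, and its other neighbour is the carbon that is double-bonded to N8.

The product `O=[C:2]1C[CH:5]1[C:1]1(O)C=[N:8]1` holds two three-membered rings joined through C1-C5. To get there, C2-N8 breaks, so the acyl carbon lets go of its nitrogen. C2-C5 forms, which closes a cyclopropanone out of C2, the methylene and C5. C1-N8 forms, which closes a small ring out of C1, N8 and the carbon between them, with the hydroxyl group still on C1. C1-C5 drops to a single bond. At the saddle point the four reacting atoms C1, C5, C2 and N8 make up a ring of four.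

A synthetic chemist reading this scheme has plain questions. How high is the barrier for trading one ring for two small ones? What does the product cost against the starting material? And how does the answer depend on the level named beside it?

The conventions come before any energy: the level is B3LYP-D3(BJ)/def2-SVP in the gas phase and the energies are given in electronic energy, unless something else is named; a barrier is counted from the minimum at the reactant end of the path. All geometries, the saddle point and the minima on both sides, were optimised at that level, and every other level is a single point on them.

For the climb, with the saddle point and the minima on both sides kept as optimised at B3LYP-D3(BJ)/def2-SVP, the barrier in electronic energy above the minimum at the reactant end of the path in the gas phase comes to 91.2 kcal/mol at B3LYP-D3(BJ)/def2-SVP, 91.1 kcal/mol at B3LYP/def2-SVP and 94.0 kcal/mol at M06-2X/def2-TZVP. On the dispersion correction, at B3LYP-D3(BJ)/def2-SVP, in electronic energy, the D3(BJ) dispersion term moves the barrier, counted from the minimum at the reactant end of the path, by 0.0 kcal/mol, which counts as about the same. For the remaining level, going from B3LYP-D3(BJ)/def2-SVP to M06-2X/def2-TZVP//B3LYP-D3(BJ)/def2-SVP, in electronic energy in the gas phase, raises the barrier, counted from the minimum at the reactant end of the path, by 2.8 kcal/mol.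

Now the cost of the product. At the level of the geometries the calculation finds a reaction energy of 69.1 kcal/mol in electronic energy between the minima at the two ends of the path at B3LYP-D3(BJ)/def2-SVP in the gas phase. With the dispersion term left out comes a reaction energy of 68.2 kcal/mol in electronic energy between the minima at the two ends of the path at B3LYP/def2-SVP//B3LYP-D3(BJ)/def2-SVP in the gas phase. The last single point yields a reaction energy of 61.2 kcal/mol in electronic energy between the minima at the two ends of the path at M06-2X/def2-TZVP//B3LYP-D3(BJ)/def2-SVP in the gas phase.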